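`COc1cccc([C:1]2=[CH:8][CH2:3][C:2](=[O:6])[C@H:9]2C)c1`

Let us start with what has to change on the board. C3-C2 breaks and C9-C2 breaks, and these are the two bonds that hold the carbonyl carbon C2 in its ring. C2 and O6 stay bonded to each other and leave as carbon monoxide, drawn with a triple bond. In the fragment left behind, C8-C1 drops to a single bond, while C3-C8 rises to a double bond and C1-C9 rises to a double bond.

Here is the starting structure: `COc1cccc([C:1]2=[CH:8][CH2:3][C:2](=[O:6])[C@H:9]2C)c1`. We read it round the ring. C1 carries the aryl ring with its methoxy group and is double-bonded to C8. C8 is joined to the methylene carbon C3, C3 to the carbonyl carbon C2, and C2 to C9, which bears the methyl group and a hydrogen. C9 then closes back onto C1. The ring that holds the ketone has five atoms. The aryl ring stays bonded to C1 on both sides of the arrow, and the methyl group stays on C9. What remains is an open chain, C3, C8, C1, C9, with two double bonds.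

Now for the fork. The new double bond C1-C9 has substituents at both ends, and it can come out with either of two geometries. Both paths make and break the very same bonds, and their products differ in the geometry of that double bond alone. The Z-alkene path is `COc1cccc([C:1]2=[CH:8][CH2:3][C:2](=[O:6])[C@H:9]2C)c1>>COc1cccc(/[C:1]([CH:8]=[CH2:3])=[CH:9]\C)c1.[C-:2]#[O+:6]`, and the E-alkene path is `COc1cccc([C:1]2=[CH:8][CH2:3][C:2](=[O:6])[C@H:9]2C)c1>>COc1cccc(/[C:1]([CH:8]=[CH2:3])=[CH:9]/C)c1.[C-:2]#[O+:6]`.

We need one convention in place before we talk about progress: by bond order is meant the Wiberg bond order in the IAO basis, by charge the IAO charge, at B3LYP-D3(BJ)/def2-SVP. Then we can put our questions on the board. Where on each path does the saddle point stand? How high is each barrier from the one shared reactant? How far has C3-C2 come at each saddle point, how far C9-C2, and do the two keep pace?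

We take position on the path to begin with. The transition state is central in both paths. Next we look at the two breaking bonds and at the atoms that lose them, C3, C9 and C2. The two paths are about the same in the mean share of their change in bond order that the two breaking bonds have made, the charge on C3, the charge on C9 and the charge on C2, all at the transition state.

Now we come to the heights, and they need a convention of their own. What follows is electronic energy at ωB97M-V/def2-TZVP on geometries from B3LYP-D3(BJ)/def2-SVP in the gas phase wherever nothing else is named, with each barrier counted from the reactant at its lowest located minimum. Here are the two barriers. From the E-alkene path to the Z-alkene path the barrier in electronic energy above the reactant at its lowest located minimum at ωB97M-V/def2-TZVP//B3LYP-D3(BJ)/def2-SVP in the gas phase goes down by 4.5 kcal/mol, from 60.2 kcal/mol to 55.7 kcal/mol. The Z-alkene path is favoured over the E-alkene path, of the paths computed.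

What about the far end of each path, where the diene and carbon monoxide stand as separate molecules? The reaction energy in electronic energy between the separate, relaxed molecules of the two sides at ωB97M-V/def2-TZVP//B3LYP-D3(BJ)/def2-SVP in the gas phase on the E-alkene path, 26.8 kcal/mol, is higher than that on the Z-alkene path, 25.3 kcal/mol.

We go back to the saddle points and to the question of pace. How evenly do the two breaking bonds go in each structure? The synchronicity at the Z-alkene transition state, 0.99, is larger than that at the E-alkene transition state, 0.87. We can take the two structures one at a time, beginning with the Z-alkene path. C3-C2 and C9-C2 are about equally far along at the Z-alkene transition state. Now the E-alkene path. At the E-alkene transition state, C9-C2 is less advanced than C3-C2.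

One last entry goes on the board, from the method that optimised these same structures. The barrier in electronic energy above the reactant at its lowest located minimum at B3LYP-D3(BJ)/def2-SVP in the gas phase on the Z-alkene path, 53.6 kcal/mol, is lower than that on the E-alkene path, 58.0 kcal/mol.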